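I start from the drawing: `O=[CH:2][C@@H:8](O)[CH:4]=[CH2:5]>>O=[CH:2][CH2:5]/[CH:4]=[CH:8]/O`.

The forecaster thought of a thermal shift of a carbon substituent along a vinyl group. Now I read the bonds myself. On the left, C2 is the aldehyde carbon. It hangs on C8. C8 also carries the hydroxyl and joins C4. C4 is double-bonded to C5, a methylene end. On the right, C2 hangs on C5. The double bond now stands between C4 and C8. The hydroxyl stays on C8, and that carbon is now doubly bonded, so the right side is an enol. The stereocentre at C8 is gone. The oxygen of the aldehyde stays on C2.

I commit to the bond changes. C8-C2 breaks. C2-C5 forms. C8-C4 rises to a double bond. C4-C5 drops to a single bond. Four carbons carry every change: C2, C8, C4 and C5.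

Back to the forecaster. It reasoned that a shift like this would be orbitally uncomfortable as a concerted event. The forecaster pictured the formyl carbon bridging the allylic fragment. That bridge would need either inversion at C2 or a loosely bound, almost diradical arrangement. The forecaster argued that either route would cost energy. It reasoned that the old carbon-carbon bond would be largely broken before the new one was well formed. The forecaster thought the formyl group should soften this somewhat, on the mistaken premise that its carbonyl pi system could spread the partial charge or odd electron at C2, which in a formyl anion or radical sits in a sigma orbital orthogonal to that pi system. The hydroxyl on C8 should also stabilize the allylic end with a lone pair. The forecaster judged the product enol to be roughly isoenergetic with the reactant. A reaction near thermoneutral should have its transition state near the midpoint. The forecaster expected a central, symmetric transition state. It expected the breaking and forming distances to be nearly equal and both long. The forecaster concluded that one stretched distance would serve for both bonds. The forecaster inferred a figure for the barrier from the same reasoning.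

Now the calculation. Barriers are counted from the minimum at the reactant end of the path; unless something else is named they are given in electronic energy, in the gas phase, at ωB97M-V/def2-TZVP//B3LYP-D3(BJ)/def2-SVP. The path runs in one stage.

How high is the climb? The computed profile has a barrier of 62.6 kcal/mol in electronic energy above the minimum at the reactant end of the path at ωB97M-V/def2-TZVP//B3LYP-D3(BJ)/def2-SVP in the gas phase. The blind forecast of 46.0 kcal/mol for the barrier in electronic energy above the minimum at the reactant end of the path at ωB97M-V/def2-TZVP//B3LYP-D3(BJ)/def2-SVP in the gas phase was 16.6 kcal/mol too low.

I take the breaking bond next. The path opens with C8-C2 at 1.53 Å at the reactant end of the path. The saddle point has C8-C2 at 2.06 Å at the transition state. The forecast of 2.20 Å for C8-C2 was 0.14 Å too long, which counts as a hit.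

Now the forming bond. The path closes with C2-C5 at 1.51 Å at the product end of the path. Back at the saddle point I find C2-C5 at 2.06 Å at the transition state. The forecast of 2.20 Å for C2-C5 was 0.14 Å too long, which counts as a hit. I set the two distances side by side. C2-C5 at the transition state, 2.06 Å, and C8-C2, 2.06 Å, are about the same.

Distances are done. I want a second measure. The bond orders are of Wiberg's kind, in the IAO basis and the charges are IAO charges, at B3LYP-D3(BJ)/def2-SVP. The pair that forms and breaks shows a C2-C5 bond order of 0.44 at the transition state and a C8-C2 bond order of 0.41. The pair along the carbon chain shows a C8-C4 bond order of 1.28 and a C4-C5 bond order of 1.31.

One charge is worth following, on the carbon that receives C2. The path opens with -0.29 e on C5 at the reactant end of the path. The saddle point has -0.37 e on C5 at the transition state.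

How far has each bond come? C2-C5 has covered 43% of the way to its product bond order. C8-C2 has covered 58% of the way to its product bond order. The two forming and breaking bonds have made 51% of their change in bond order on average. As for the look of the saddle point, the blind forecast that the transition state would be central holds: the transition state is central.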